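`CC(C)(c1ccc([N+](=O)[O-])cc1)[CH:5]=[O+:1][BH3-:3]`

The bonds to watch are H3-C5, which has to be made, and B3-H3, which has to be broken, in the step `CC(C)(c1ccc([N+](=O)[O-])cc1)[CH:5]=[O+:1][BH3-:3]>>CC(C)(c1ccc([N+](=O)[O-])cc1)[CH2:5][O:1][BH2:3]`. As drawn, from left to right, this step is a hydride shift from boron to carbon in the Lewis adduct of a borane and a carbonyl compound.

Look at the left-hand structure. C5 is the carbonyl carbon; it carries one hydrogen and a quaternary carbon with two methyl groups and a benzene ring with a para nitro group. O1 is bonded to C5 and to B3, and B3 holds three hydrogens, H3 among them. O1 carries a positive formal charge and B3 a negative one. On the right-hand side O1 and B3 are neutral, C5 carries two hydrogens, B3 keeps two hydrogens, and C5-O1 drops to a single bond. So H3 leaves boron and ends up on C5, two bonds away along the chain through O1.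

What a chemist planning around this step wants to know is plain. How high is the barrier, and how far does that number differ from one level to the next? The saddle point and the minima on both sides were optimised once, at B3LYP-D3(BJ)/def2-SVP in the gas phase, and every other level here is a single point on those same structures. Energies are given in electronic energy at B3LYP-D3(BJ)/def2-SVP in the gas phase, unless something else is named, and a barrier is counted from the reactant at its lowest located minimum.

The shifts come before the barriers themselves, and the dispersion term comes first. At B3LYP-D3(BJ)/def2-SVP, in electronic energy, the D3(BJ) dispersion term moves the barrier, counted from the reactant at its lowest located minimum, by 1.0 kcal/mol, which counts as about the same. With only the basis set swapped, going from B3LYP-D3(BJ)/def2-SVP to B3LYP-D3(BJ)/6-31G(d)//B3LYP-D3(BJ)/def2-SVP, in electronic energy in the gas phase, moves the barrier, counted from the reactant at its lowest located minimum, by 0.7 kcal/mol, which counts as about the same. Staying with that basis set and taking another functional, going from B3LYP-D3(BJ)/def2-SVP to M06-2X/6-31G(d)//B3LYP-D3(BJ)/def2-SVP, in electronic energy in the gas phase, lowers the barrier, counted from the reactant at its lowest located minimum, by 1.3 kcal/mol. A third functional goes back to the original basis set: going from B3LYP-D3(BJ)/def2-SVP to ωB97X-D/def2-SVP//B3LYP-D3(BJ)/def2-SVP, in electronic energy in the gas phase, moves the barrier, counted from the reactant at its lowest located minimum, by 0.6 kcal/mol, which counts as about the same. Then that third functional gets a new basis set, and going from B3LYP-D3(BJ)/def2-SVP to ωB97X-D/6-311+G(d,p)//B3LYP-D3(BJ)/def2-SVP, in electronic energy in the gas phase, lowers the barrier, counted from the reactant at its lowest located minimum, by 1.6 kcal/mol.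

Now the barriers, level by level. At the level of the geometry, the step faces a 14.7 kcal/mol barrier in electronic energy above the reactant at its lowest located minimum at B3LYP-D3(BJ)/def2-SVP in the gas phase. With the dispersion term left off, the step faces a 15.7 kcal/mol barrier in electronic energy above the reactant at its lowest located minimum at B3LYP/def2-SVP//B3LYP-D3(BJ)/def2-SVP in the gas phase. Next stands a 14.1 kcal/mol barrier in electronic energy above the reactant at its lowest located minimum at B3LYP-D3(BJ)/6-31G(d)//B3LYP-D3(BJ)/def2-SVP in the gas phase. Beside it stands a 13.5 kcal/mol barrier in electronic energy above the reactant at its lowest located minimum at M06-2X/6-31G(d)//B3LYP-D3(BJ)/def2-SVP in the gas phase. The third functional brings a 14.2 kcal/mol barrier in electronic energy above the reactant at its lowest located minimum at ωB97X-D/def2-SVP//B3LYP-D3(BJ)/def2-SVP in the gas phase. The last single point brings a 13.1 kcal/mol barrier in electronic energy above the reactant at its lowest located minimum at ωB97X-D/6-311+G(d,p)//B3LYP-D3(BJ)/def2-SVP in the gas phase.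

What about the two ends of the step? At the level of the geometry, the calculation has a -38.8 kcal/mol reaction energy in electronic energy between the separate, relaxed molecules of the two sides at B3LYP-D3(BJ)/def2-SVP in the gas phase. With the dispersion term left off, the step comes to a -36.9 kcal/mol reaction energy in electronic energy between the separate, relaxed molecules of the two sides at B3LYP/def2-SVP//B3LYP-D3(BJ)/def2-SVP in the gas phase. Next stands a -38.5 kcal/mol reaction energy in electronic energy between the separate, relaxed molecules of the two sides at B3LYP-D3(BJ)/6-31G(d)//B3LYP-D3(BJ)/def2-SVP in the gas phase. Beside it stands a -42.2 kcal/mol reaction energy in electronic energy between the separate, relaxed molecules of the two sides at M06-2X/6-31G(d)//B3LYP-D3(BJ)/def2-SVP in the gas phase. The third functional brings a -41.0 kcal/mol reaction energy in electronic energy between the separate, relaxed molecules of the two sides at ωB97X-D/def2-SVP//B3LYP-D3(BJ)/def2-SVP in the gas phase. The last single point brings a -40.5 kcal/mol reaction energy in electronic energy between the separate, relaxed molecules of the two sides at ωB97X-D/6-311+G(d,p)//B3LYP-D3(BJ)/def2-SVP in the gas phase.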